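On seeing `C[N:1]=[N+:6]=[N-:4].CN(C)C(=O)[C:2](C)=[CH2:7]>>CN(C)C(=O)[C@:2]1(C)[N:1](C)[N:6]=[N:4][CH2:7]1`, the forecaster reasoned that C7 would be the open end of the alkene, with no group on it and with its electrons pulled toward the amide carbonyl. The step drawn here, read from left to right, is a 1,3-dipolar cycloaddition of an azide to an alkene. Partner A is `C[N:1]=[N+:6]=[N-:4]`, which bears N1, N4 and N6, and partner B is `[CH2:7]=[C:2](C)C(=O)N(C)C`, which bears C2 and C7.

Read off the drawing, N1 carries the methyl group of the azide, N4 is the bare end of the azide, and N6 stands between them. C7 is the methylene end of the alkene, and C2 carries a methyl group and the dimethylamide group. Two bonds form, N1-C2 and N4-C7, and a ring of five atoms closes. N1-N6 drops to a single bond, and C2-C7 drops to a single bond.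

The forecaster mistook N4 for the nucleophilic end, which in an azide is the substituted nitrogen, here N1, and so reasoned that N4 would bring the most electrons of the three nitrogens to C7. N1 would have to reach C2, and that carbon should make a poor target with a methyl group and the amide on it. The forecaster expected the orbital match at C2 to be weak as well. It concluded that N4-C7 should be short at the transition state and that N1-C2 should stay long.

Then came the height of the climb. The forecaster expected small electronic help from the amide because the dimethylamino nitrogen should push electrons back into the carbonyl. The forecaster thought that the new fully substituted centre at C2 would add a penalty. The forecaster judged azide additions to simple alkenes to be slow by nature and guessed the barrier from these points. Because the step should release a lot of energy and both partial bonds should stay long, the forecaster concluded that the transition state would be early.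

Now to the calculation, where the level is ωB97M-V/def2-TZVP//B3LYP-D3(BJ)/def2-SVP in the gas phase, the energies are given in electronic energy and a barrier is counted from the complex of the two partners, unless something else is named. How high is the climb? The calculation gives a barrier that comes to 28.1 kcal/mol above the complex of the two partners, in electronic energy at ωB97M-V/def2-TZVP//B3LYP-D3(BJ)/def2-SVP in the gas phase. The blind forecast of 23.0 kcal/mol for the barrier in electronic energy above the complex of the two partners at ωB97M-V/def2-TZVP//B3LYP-D3(BJ)/def2-SVP in the gas phase came out 5.1 kcal/mol too low. Closing the ring comes with a reaction energy of -21.7 kcal/mol between the minima at the two ends of the path, in electronic energy at ωB97M-V/def2-TZVP//B3LYP-D3(BJ)/def2-SVP in the gas phase. The path has a single stage, and the top of it carries a single imaginary frequency of 391i cm-1.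

How long are the two new bonds at the top of the climb? The optimised structure has N1-C2 measuring 2.17 Å at the transition state. The forecast of 2.35 Å for N1-C2 came out 0.18 Å too long. Next comes N4-C7 measuring 2.03 Å. The forecast of 2.12 Å for N4-C7 came out 0.09 Å too long, which counts as a hit. The product ring has N1-C2 measuring 1.48 Å at the product end of the path and N4-C7 measuring 1.47 Å. Now the motion across the top of the climb. Of the stretching of the two forming bonds in the imaginary mode, N1-C2 makes up 36%.

A chemist would next ask which way electrons flow between the two molecules. Looking at the frontier orbitals, the gap from the HOMO of partner B to the LUMO of partner A at B3LYP-D3(BJ)/def2-SVP, 5.8 eV, is smaller than the gap from the HOMO of partner A to the LUMO of partner B at B3LYP-D3(BJ)/def2-SVP, 6.5 eV. For charges and for how far each bond has moved, the bond orders are of Wiberg's kind, in the IAO basis and the charges are IAO charges, at B3LYP-D3(BJ)/def2-SVP. On charge, partner B has given up 0.04 e of charge at the transition state, and partner A has taken up 0.04 e of charge at the transition state.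

How far have the bonds come? The saddle point has N1-C2 with a bond order of 0.32 at the transition state and N4-C7 with a bond order of 0.44. Within the two partners the bonds stand at N1-N6 with a bond order of 1.46, C2-C7 with a bond order of 1.47 and N6-N4 with a bond order of 2.01. N1-C2 has made 33% of its change in bond order, and N4-C7 has made 43% of its change in bond order. The two forming bonds have made 38% of their change in bond order on average, with a synchronicity of 0.87 at the transition state. As to where the transition state stands along the path, the blind forecast that the transition state would be early holds: the transition state is early.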